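`N#CC[C:5]1=[CH:7][CH2:1][N:6]=[N:2][C@H:3]1c1ccccc1`

A phenyl group on C3 and a cyanomethyl group on C5 are the substituents on and next to the reacting atoms in the step `N#CC[C:5]1=[CH:7][CH2:1][N:6]=[N:2][C@H:3]1c1ccccc1>>N#CC/[C:5]([CH:7]=[CH2:1])=[CH:3]\c1ccccc1.[N:6]#[N:2]`. The step drawn here, read from left to right, is a retro-Diels-Alder loss of dinitrogen from a 3,6-dihydropyridazine to a diene. The reactant `N#CC[C:5]1=[CH:7][CH2:1][N:6]=[N:2][C@H:3]1c1ccccc1` is a six-membered ring of four carbons and two nitrogens. Going round it, C5 is double-bonded to C7, C7 is singly bonded to the methylene carbon C1, C1 is singly bonded to N6, N6 is double-bonded to N2, N2 is singly bonded to C3, and C3 is singly bonded to C5. C3 is a stereocentre as drawn and bears one hydrogen besides the phenyl group. C7 bears one hydrogen, and C1 bears two. Two bonds break: C1-N6 and C3-N2. Both nitrogens leave in one molecule, `[N:6]#[N:2]`, as N2-N6 rises to a triple bond. In the same step, C1-C7 rises to a double bond, C5-C3 rises to a double bond, and C7-C5 drops to a single bond. The diene `[CH2:1]=[CH:7]/[C:5](=[CH:3]/c1ccccc1)CC#N` is an open chain: C1 is now a terminal methylene carbon, and C3 has lost its stereocentre and bears no nitrogen. As drawn, the phenyl group and the cyanomethyl group stand cis across the new double bond between C5 and C3. On geometries from B3LYP-D3(BJ)/def2-SVP throughout: electronic energies in the gas phase, with barriers from the reactant at its lowest located minimum. The barrier of this step: 8.5 kcal/mol at B3LYP-D3(BJ)/def2-SVP; 6.7 kcal/mol at B3LYP-D3(BJ)/def2-TZVP; the move, -1.8 kcal/mol. The class's own record, 337 steps computed alike: a median move of -1.7 kcal/mol, eight of ten from -2.0 kcal/mol to -1.2 kcal/mol: this step lies inside that span. For a next step computed alike expect the barrier at B3LYP-D3(BJ)/def2-TZVP within 0.5 kcal/mol of its barrier at B3LYP-D3(BJ)/def2-SVP plus the class's median: it held in eight of ten or more of these steps. With nothing added this step's barriers at B3LYP-D3(BJ)/def2-SVP and at B3LYP-D3(BJ)/def2-TZVP lie 1.8 kcal/mol apart; the class's median added gives a sum of 6.8 kcal/mol, 0.1 kcal/mol away: within the allowance. This step is one of the 337 steps counted.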